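Start with the drawing, which nobody has to take on trust: `C[Si](C)(C)C[N:3]=[N+:9]=[N-:6].C[CH:4]=[CH2:7]>>C[Si](C)(C)C[N:3]1[N:9]=[N:6][CH2:7][C@@H:4]1C`. What stands on the reacting atoms? N3 is the azide end that carries a methylene group, and that methylene carries a trimethylsilyl group. N6 is the bare terminal nitrogen, with N9 between the two. On the alkene, C4 carries a methyl group and C7 is the unsubstituted methylene end. In the product N3 is bonded to C4 and N6 to C7, so N3-C4 and N6-C7 are the two new bonds, and a ring of five atoms closes, made of N3, N9, N6, C7 and C4. C4-C7 drops to a single bond, and N3-N9 drops to a single bond.

As drawn, from left to right, this step is a 1,3-dipolar cycloaddition of an azide to an alkene.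

The drawing carries no energy. How high is the barrier? What lies between the two sides? And does a second level return the same figures, or others?

Any number needs its origin stated. The saddle point and the minima on both sides were optimised at B3LYP-D3(BJ)/def2-SVP in the gas phase, and every other level here is a single point on those structures. Energies are given in electronic energy at B3LYP-D3(BJ)/def2-SVP in the gas phase and a barrier is counted from the separated molecules, unless something else is named.

The calculation gives a barrier of 13.2 kcal/mol at B3LYP-D3(BJ)/def2-SVP in the gas phase, in electronic energy, above the separated molecules. For the two ends of the step, the answer is a reaction energy of -30.4 kcal/mol at B3LYP-D3(BJ)/def2-SVP in the gas phase, in electronic energy, between the separate, relaxed molecules of the two sides.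

Are these figures tied to the level that produced them? As a first test, what does B3LYP/def2-SVP return? On those geometries it yields a barrier of 19.2 kcal/mol at B3LYP/def2-SVP//B3LYP-D3(BJ)/def2-SVP in the gas phase, in electronic energy, above the separated molecules. For the two ends it yields a reaction energy of -24.3 kcal/mol at B3LYP/def2-SVP//B3LYP-D3(BJ)/def2-SVP in the gas phase, in electronic energy, between the separate, relaxed molecules of the two sides. With B3LYP-D3(BJ)/def2-SVP as the reference, B3LYP/def2-SVP//B3LYP-D3(BJ)/def2-SVP gives a barrier, counted from the separated molecules, that is 6.0 kcal/mol higher, in electronic energy in the gas phase.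

One test is a thin basis for any statement, so the sceptic asks again, with the same basis set and another name. What does PBE0-D3(BJ)/def2-SVP return? On the same geometries the answer is a barrier of 12.9 kcal/mol at PBE0-D3(BJ)/def2-SVP//B3LYP-D3(BJ)/def2-SVP in the gas phase, in electronic energy, above the separated molecules. Between the two ends stands a reaction energy of -38.3 kcal/mol at PBE0-D3(BJ)/def2-SVP//B3LYP-D3(BJ)/def2-SVP in the gas phase, in electronic energy, between the separate, relaxed molecules of the two sides. With B3LYP-D3(BJ)/def2-SVP as the reference, PBE0-D3(BJ)/def2-SVP//B3LYP-D3(BJ)/def2-SVP moves the barrier, counted from the separated molecules, by no more than 0.3 kcal/mol, in electronic energy in the gas phase: the two values count as about the same.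

Two levels remain, and both use a different basis set from the three so far. What does M06-2X/6-311+G(d,p) report? On the same geometries it reports a barrier of 18.4 kcal/mol at M06-2X/6-311+G(d,p)//B3LYP-D3(BJ)/def2-SVP in the gas phase, in electronic energy, above the separated molecules. The two ends are separated by a reaction energy of -33.8 kcal/mol at M06-2X/6-311+G(d,p)//B3LYP-D3(BJ)/def2-SVP in the gas phase, in electronic energy, between the separate, relaxed molecules of the two sides. With B3LYP-D3(BJ)/def2-SVP as the reference, M06-2X/6-311+G(d,p)//B3LYP-D3(BJ)/def2-SVP gives a barrier, counted from the separated molecules, that is 5.2 kcal/mol higher, in electronic energy in the gas phase.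

And what does the last of them return? On the same geometries the answer is a barrier of 18.4 kcal/mol at ωB97X-D/6-311+G(d,p)//B3LYP-D3(BJ)/def2-SVP in the gas phase, in electronic energy, above the separated molecules. The two ends come with a reaction energy of -34.0 kcal/mol at ωB97X-D/6-311+G(d,p)//B3LYP-D3(BJ)/def2-SVP in the gas phase, in electronic energy, between the separate, relaxed molecules of the two sides. With B3LYP-D3(BJ)/def2-SVP as the reference, ωB97X-D/6-311+G(d,p)//B3LYP-D3(BJ)/def2-SVP gives a barrier, counted from the separated molecules, that is 5.2 kcal/mol higher, in electronic energy in the gas phase.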